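As drawn, the reactant `c1coc([C@H:8]([C:7]#[CH:5])[O:3][CH:6]=[CH2:1])n1` carries three groups on the stereocentre C8: an oxazole ring joined through the ring carbon that lies between its oxygen and its nitrogen, a terminal alkyne made of C7 and C5, and the ether oxygen O3. That oxygen is bonded on its other side to a vinyl group, C6 and the terminal methylene C1. The product `c1coc([CH:8]=[C:7]=[CH:5][CH2:1][CH:6]=[O:3])n1` is an aldehyde whose methylene C1 is attached to an allene, and the allene ends at C8, which still bears the oxazole. Reading one structure against the other, C1-C5 forms and O3-C8 breaks. C6-O3 rises to a double bond, as does C8-C7. C1-C6 drops to a single bond, and C7-C5 drops to a double bond. The six atoms C1, C6, O3, C8, C7 and C5 make up the ring of the transition state.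

From the structures alone, a forecaster reasoned that the electrons would shift around this ring in one closed loop, so that no intermediate should appear and the path should run in one stage. It reasoned that the heteroaryl group could delocalise whatever positive or radical character would build on C8 as the carbon-oxygen bond lengthens. The forecaster thought the alkyne terminus a poorer partner for a new bond than an alkene would be. The breaking of O3-C8 was therefore expected to change before the making of C1-C5. For the height of the barrier, the forecaster argued from the usual value for vinyl ether rearrangements of this type, which the heteroaryl group should bring down somewhat. The forecaster judged that the strong carbonyl bond would make the reaction release energy, but that the leading role of bond breaking should keep the transition state central.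

Two conventions are needed for what follows: the level is B3LYP-D3(BJ)/def2-SVP in the gas phase and the energies are given in electronic energy, unless something else is named; a barrier is counted from the minimum at the reactant end of the path. Further, the bond orders are of Wiberg's kind, in the IAO basis and the charges are IAO charges.

The place to look on the way from the reactant end is the top of the profile, with attention to the ether bond at C8 and to the gap between the two terminal carbons: at 36% of the stretch of the path in which the bonds change the electronic energy at B3LYP-D3(BJ)/def2-SVP in the gas phase is 22.2 kcal/mol above the minimum at the reactant end of the path, with C1-C5 at 2.44 Å (bond order 0.22), O3-C8 at 1.88 Å (0.45). The calculation finds a 22.2 kcal/mol barrier in electronic energy above the minimum at the reactant end of the path at B3LYP-D3(BJ)/def2-SVP in the gas phase. A single-point energy on the same geometries yields a 29.2 kcal/mol barrier in electronic energy above the minimum at the reactant end of the path at ωB97M-V/def2-TZVP//B3LYP-D3(BJ)/def2-SVP in the gas phase. Regarding the height, the blind forecast of 27.0 kcal/mol for the barrier in electronic energy above the minimum at the reactant end of the path at B3LYP-D3(BJ)/def2-SVP in the gas phase came out 4.8 kcal/mol too high. Concerning where the saddle point sits, the blind forecast that the transition state would be central does not hold: judged by how far the bond changes have come, the transition state is early.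

Beyond the top, the same two contacts remain the things to watch, now at the end of the stretch, where the aldehyde and the allene are in place: at 100% of the stretch of the path in which the bonds change the electronic energy at B3LYP-D3(BJ)/def2-SVP in the gas phase is 15.7 kcal/mol below the minimum at the reactant end of the path, with C1-C5 at 1.59 Å (bond order 0.93), O3-C8 at 2.40 Å (0.03). Now the sequence. The blind forecast that O3-C8 would change before C1-C5 along the path holds: along the path O3-C8 changes before C1-C5. The forecast that the path would run in one stage holds: the path runs in one stage.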